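`[CH:8]#[N+:4][NH-:2].CC[C:1](C)=[CH2:3]>>CC[C@:1]1(C)[CH:8]=[N:4][NH:2][CH2:3]1`

`[CH:8]#[N+:4][NH-:2].CN(C)C(=O)[C:1](C)=[CH2:3]>>CN(C)C(=O)[C@:1]1(C)[CH:8]=[N:4][NH:2][CH2:3]1`

Taken from left to right as drawn, each of the two reactions is a 1,3-dipolar cycloaddition of a nitrile imine to an alkene.

Both reactions start from one and the same nitrile imine, `[CH:8]#[N+:4][NH-:2]`, with C8 at its carbon end, N4 in the middle and N2 at its nitrogen end. In both, the second left-hand molecule is an alkene whose double bond C1-C3 joins a methylene end, C3, to a carbon, C1, that carries a methyl group. In the ethyl member that alkene is `CC[C:1](C)=[CH2:3]`, in the dimethylcarbamoyl member `CN(C)C(=O)[C:1](C)=[CH2:3]`. The right-hand side of each reaction holds one molecule, `CC[C@:1]1(C)[CH:8]=[N:4][NH:2][CH2:3]1` for the ethyl member and `CN(C)C(=O)[C@:1]1(C)[CH:8]=[N:4][NH:2][CH2:3]1` for the dimethylcarbamoyl member, with a five-membered ring of C1, C8, N4, N2 and C3. Two bonds form, C8-C1 and N2-C3. No link between two atoms is gone: C1-C3 drops to a single bond, C8-N4 is triple on the left-hand side and double on the right-hand side, and the formal charges on N4 and N2 are absent from the right-hand side. The one group that is changed stands on C1: an ethyl group in the ethyl member, a dimethylcarbamoyl group in the dimethylcarbamoyl member. On both sides it sits directly on C1, an atom whose bonds change: an alkene carbon on the left-hand side, a ring carbon bonded to C8 and C3 on the right-hand side.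

The same structures, those optimised at B3LYP-D3(BJ)/def2-SVP, are used at both levels; only the level changes; the reaction energies stay electronic and in the gas phase; two reaction energies within 1.0 kcal/mol of each other are too close to call; otherwise the more negative one is named as the lower; one definition serves both members: right-hand side less left-hand side, taken between the separate, relaxed molecules of the two sides.

At B3LYP-D3(BJ)/def2-SVP the ethyl member shows a reaction energy of -60.4 kcal/mol, the dimethylcarbamoyl member one of -60.0 kcal/mol: too close to call, the difference being 0.4 kcal/mol.

At B3LYP-D3(BJ)/def2-TZVP, -54.2 kcal/mol is computed as the reaction energy of the ethyl member, -52.8 kcal/mol as that of the dimethylcarbamoyl member: the ethyl member is lower in reaction energy by 1.4 kcal/mol.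

The difference, the dimethylcarbamoyl member's reaction energy less the ethyl member's, is what a formal exchange would cost or give: the dimethylcarbamoyl member's reaction forwards together with the ethyl member's backwards.

Between B3LYP-D3(BJ)/def2-SVP and B3LYP-D3(BJ)/def2-TZVP the shifts in reaction energy are +6.2 kcal/mol for the ethyl member, +7.2 kcal/mol for the dimethylcarbamoyl member; the difference reads +0.4 kcal/mol at B3LYP-D3(BJ)/def2-SVP and +1.4 kcal/mol at B3LYP-D3(BJ)/def2-TZVP and so changes by 1.0 kcal/mol.

For this class the count runs over 149 pairs, which draw on 178 reactions: a reaction energy shifts by 6.9 kcal/mol in the median, a difference by 0.4 kcal/mol (sizes only); eight in ten differences change by 1.1 kcal/mol at most; of 101 pairs with a lower member at B3LYP-D3(BJ)/def2-SVP, that member is still the lower at B3LYP-D3(BJ)/def2-TZVP in 89, the other one in 1, and the call is too close in 11; this pair is one of the pairs counted for the class.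

On a further pair from this class, estimate the difference at B3LYP-D3(BJ)/def2-TZVP by the one at B3LYP-D3(BJ)/def2-SVP; eight times out of ten the two lie within 1.1 kcal/mol; in 89 of the 101 ranked pairs the lower member stays the same; one reaction energy alone shifts by 6.9 kcal/mol in the median, at least double the 0.4 kcal/mol of a difference; agreement between the two settings is counted; the accuracy of either level is a separate matter.

In this pair the difference changes by 1.0 kcal/mol, within the rule's 1.1 kcal/mol; at B3LYP-D3(BJ)/def2-SVP no lower member can be named, while at B3LYP-D3(BJ)/def2-TZVP the ethyl member lies lower.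

How often such an estimate holds was counted on some computed cases of the class; for further cases it may hold less often.

On the same geometries the more reliable ωB97M-V/def2-TZVP gives reaction energies of -65.6 kcal/mol for the ethyl member and -64.6 kcal/mol for the dimethylcarbamoyl member.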